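`C/[N+:1]([O-:6])=[CH:9]/c1ccccc1F.N#C[C:8]#[C:7]C#N`

Five atoms make up the ring in which the bonds change, O6, N1, C9, C8 and C7, and they come from the two molecules of this reaction: `C/[N+:1]([O-:6])=[CH:9]/c1ccccc1F.N#C[C:8]#[C:7]C#N>>C[N:1]1[O:6][C:7](C#N)=[C:8](C#N)[C@H:9]1c1ccccc1F`. One molecule has N1 at its centre. This nitrogen carries a formal positive charge and a methyl group, and it is joined to O6, which carries a formal negative charge, and by a double bond to C9. C9 bears one hydrogen and a phenyl ring, and that ring has a fluorine on the carbon next to the one attached to C9. The other molecule is dicyanoacetylene: C7 and C8 are joined by a triple bond, and each of these two carbons bears a cyano group. In the reaction, the two ends of the chain O6, N1, C9 attach to the two ends of the triple bond. Two bonds form: C9-C8, a new carbon-carbon bond, and O6-C7, a new carbon-oxygen bond. C9-N1 drops to a single bond, and C8-C7 drops to a double bond. What is new in the product is a neutral ring of five atoms, with the formal charges on N1 and O6 gone. C9 is now a ring carbon with four different neighbours, drawn as one mirror form.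

For this reaction's class there is a card (the numbers of one class's reactions, counted together), made from 57 reactions that we computed ourselves; as drawn, each is a 1,3-dipolar cycloaddition of a nitrone to an alkyne; they all pair a nitrone with a disubstituted alkyne. The setting: electronic energy, ωB97M-V/def2-TZVP//B3LYP-D3(BJ)/def2-SVP, the gas phase; a barrier is measured from the separated molecules. The card's median barrier is 12.0 kcal/mol, and eight of ten of its barriers lie between 6.5 kcal/mol and 14.5 kcal/mol. The card checks itself: one member is left out and estimated by the median of the rest, and so each in turn; the mean miss is 2.3 kcal/mol, and for 61% of the members the estimate comes within two kcal/mol. For this reaction the estimate, the median of the other members, is 12.0 kcal/mol. Calculated, this reaction's barrier is 6.1 kcal/mol. Of the card's barriers eight in ten fill a range, and this one lies under its lower end. The estimate is 5.9 kcal/mol too high; this miss is larger than the card's mean error, 2.3 kcal/mol. At the saddle point, eight of ten of the card's reactions show C9-C8 at 2.07 Å to 2.28 Å; estimate 2.20 Å, calculation 2.29 Å; eight of ten of the card's reactions show O6-C7 at 2.02 Å to 2.32 Å; estimate 2.12 Å, calculation 1.90 Å.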